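`N#Cc1ccc([C:4]([C:5]2=[C:1]([CH3:9])CCC2)=[O:3])cc1>>N#Cc1ccc(/[C:4](=[C:5]2\CCC[C:1]2=[CH2:9])[OH:3])cc1`

`CC(C)[C:4]([C:5]1=[C:1]([CH3:9])CCC1)=[O:3]>>CC(C)/[C:4](=[C:5]1\CCC[C:1]1=[CH2:9])[OH:3]`

The two reactions drawn here belong to one class: read from left to right, each is a [1,5] sigmatropic shift of hydrogen from a methyl group, cis to the carbonyl group, to the oxygen of an enone or enal, giving a dienol.

Same in both: the core is a five-membered carbon ring with one double bond in it. That ring double bond joins C1 and C5. C1 carries a methyl group, whose carbon is C9, and C5 carries the carbonyl carbon C4, double-bonded to O3. H9 is the methyl hydrogen that shifts.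

Bond changes, alike for the 4-cyanophenyl member and the isopropyl member: H9-C9 breaks and H9-O3 forms. The double bonds rearrange along the chain in the same step: C9-C1 rises to a double bond, C1-C5 drops to a single bond, C5-C4 rises to a double bond, and C4-O3 drops to a single bond.

The one changed group is the remaining substituent on C4. In the 4-cyanophenyl member it is a benzene ring bonded to C4, with the cyano group para to that bond. In the isopropyl member it is an isopropyl group bonded to C4 through its central carbon. Either way, the group stands directly on a reacting atom: C4 holds both C4-O3 and C5-C4, and the group is one bond away from O3 and from C5.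

Each product is a dienol. C9 is a terminal methylene on C1, C5 is double-bonded to C4 outside the ring, and O3 carries the former H9 as a hydroxyl group.

The barriers are given in electronic energy, in the gas phase; which barrier is the lower is said only for gaps over 1.0 kcal/mol; both members' barriers are counted from the reactant at its lowest located minimum; both levels use one set of geometries, optimised at B3LYP-D3(BJ)/def2-SVP. At B3LYP-D3(BJ)/def2-SVP the barrier is 26.8 kcal/mol for the 4-cyanophenyl member and 29.2 kcal/mol for the isopropyl member, a gap of 2.4 kcal/mol with the 4-cyanophenyl member as the lower. At ωB97M-V/def2-TZVP the calculation gives 30.6 kcal/mol for the 4-cyanophenyl member and 32.3 kcal/mol for the isopropyl member, a gap of 1.7 kcal/mol with the 4-cyanophenyl member as the lower. Between B3LYP-D3(BJ)/def2-SVP and ωB97M-V/def2-TZVP the two barriers move by +3.8 kcal/mol (the 4-cyanophenyl member) and +3.1 kcal/mol (the isopropyl member); taken as the isopropyl member's barrier less the 4-cyanophenyl member's, the gap is +2.4 kcal/mol at B3LYP-D3(BJ)/def2-SVP and +1.7 kcal/mol at ωB97M-V/def2-TZVP, a move of 0.7 kcal/mol. Over 93 counted pairs, made of 86 reactions of this class, the sizes of the moves have these medians: 2.8 kcal/mol for a barrier, 0.3 kcal/mol for a gap; for eight of ten gaps the move is 0.7 kcal/mol or less; 36 of the pairs have a gap that is called at B3LYP-D3(BJ)/def2-SVP: at ωB97M-V/def2-TZVP the order is kept in 29 of these, turned round in none and too close to call in 7; the count takes in this pair too. When a further pair of the class is taken up, carry the gap over from B3LYP-D3(BJ)/def2-SVP to ωB97M-V/def2-TZVP unchanged and allow 0.7 kcal/mol, which covers eight cases of ten; a single barrier is another matter: its median move, 2.8 kcal/mol, is at least twice the gap's, 0.3 kcal/mol; the 0.7 kcal/mol comes from the spread of the gaps' moves and says nothing of the error of either level. The gap of this pair moves by 0.7 kcal/mol, which lies within the 0.7 kcal/mol that covers eight cases of ten; and the order stands: the lower barrier is the 4-cyanophenyl member's at B3LYP-D3(BJ)/def2-SVP and at ωB97M-V/def2-TZVP.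

How often such an estimate holds was counted on some computed cases of the class; for further cases it may hold less often.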